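`CC(C)[C@@H:9]([CH2:3][CH:1]=[CH2:7])[CH:5]=[CH2:4]>>CC(C)/[CH:9]=[CH:5]/[CH2:4][CH2:7][CH:1]=[CH2:3]`

`C[Si](C)(C)[C@@H:9]([CH2:3][CH:1]=[CH2:7])[CH:5]=[CH2:4]>>C[Si](C)(C)/[CH:9]=[CH:5]/[CH2:4][CH2:7][CH:1]=[CH2:3]`

The pair shown is made of two reactions of a single class: from left to right as drawn, a Cope rearrangement each time.

The single change between the two structures: the isopropyl member carries an isopropyl group on C9, and the trimethylsilyl member carries a trimethylsilyl group there. All atom labels apply to both members, so the bonds get told once. On the left-hand side of each reaction stands an open chain. C9 is a saturated carbon with one hydrogen and the changed group, and it is bonded to C3 and C5. C3 is a methylene attached to C1, C1 has a double bond to the methylene end C7, and C5 has a double bond to the methylene end C4. On the right-hand side stands an isomer, again an open chain, with its carbons linked in the sequence C3, C1, C7, C4, C5, C9. New on that side: the bond C7-C4 forms, C1-C3 rises to a double bond, and C9-C5 rises to a double bond. Gone from the left-hand side: C3-C9 breaks, C7-C1 drops to a single bond, and C5-C4 drops to a single bond. On the left-hand side the changed group sits directly on C9, one end of the breaking bond C3-C9. On the right-hand side it sits on C9 as well, one end of the double bond C9-C5, with C5 between C9 and the new bond's atom C4.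

The structures of reactants and products were optimised once, at B3LYP-D3(BJ)/def2-SVP, and their harmonic frequencies come from that level too; for both members the reaction energy is taken between the reactant and the product, each at its lowest located minimum, right-hand side less left-hand side; lower means further towards the negative; at 1.0 kcal/mol or less apart, two reaction energies are too close to call; the four reaction energies are computed at B3LYP-D3(BJ)/def2-SVP for the gas phase; zero-point correction means adding, for each molecule, the energy that its harmonic vibrations keep at absolute zero.

In electronic energy, -2.6 kcal/mol is computed as the reaction energy of the isopropyl member, -1.7 kcal/mol as that of the trimethylsilyl member; neither is named as the lower, since 0.9 kcal/mol is too close to call.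

The reaction energies in the zero-point-corrected energy are -2.7 kcal/mol (the isopropyl member) and -1.3 kcal/mol (the trimethylsilyl member): the isopropyl member is lower in reaction energy by 1.4 kcal/mol.

The difference, the trimethylsilyl member's reaction energy less the isopropyl member's, is what a formal exchange would cost or give: the trimethylsilyl member's reaction forwards together with the isopropyl member's backwards.

The shifts from electronic energy to the zero-point-corrected energy are -0.1 kcal/mol (the isopropyl member) and +0.4 kcal/mol (the trimethylsilyl member); with its sign, the difference is +0.9 kcal/mol before and +1.4 kcal/mol after the change, 0.5 kcal/mol apart.

The count for this class covers 218 pairs built from 172 reactions: this change of the kind of energy shifts a reaction energy by 0.4 kcal/mol and the difference within a pair by 0.2 kcal/mol, median sizes; in eight pairs out of ten the difference changes by at most 0.4 kcal/mol; 157 pairs can be ranked in electronic energy, and in the zero-point-corrected energy the ranking is unchanged in 149, reversed in none and lost, as too close, in 8; this pair was itself counted.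

In the case of one more pair from this class, carry the difference in electronic energy over unchanged; eight times out of ten the difference in the zero-point-corrected energy lies within 0.4 kcal/mol of that; the ranking is kept in 149 of 157 ranked pairs; one reaction energy alone shifts by 0.4 kcal/mol in the median, at least double the 0.2 kcal/mol of a difference; the counts compare one setting with the other and give no verdict on the harmonic treatment.

For this pair the rule is off by 0.5 kcal/mol, a miss outside the 0.4 kcal/mol that covers eight pairs in ten; and a ranking is possible in the zero-point-corrected energy (the isopropyl member lower) but not in electronic energy.

How often such an estimate holds was counted on some computed cases of the class; for further cases it may hold less often.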